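First reaction as drawn: `C[CH:9]1C[C:1]1(C#N)[NH2:13].[CH:8]#[CH:14]>>[H]/[N:13]=[C:1](/C#N)C[CH:9](C)[CH:14]=[CH2:8]`. Second reaction as drawn: `C[CH:3]=[O:6].C[C:2](C)=[CH2:5]>>C[CH:3]1[O:6][CH2:5][C:2]1(C)C`. Between the ring opening of the aminocyclopropane with acetylene and the ring closure of acetaldehyde with isobutene, which barrier is the higher, and what happens to the gap between them on the way from electronic energy to free energy?

I start with the first reaction. Its left side holds a cyclopropane. C9 is a ring carbon and bears a methyl group. C1 is the ring carbon next to it, and it bears a cyano group and an amino group. N13 is the amino nitrogen, and H13 is one of its hydrogens. The third ring atom is an unlabelled methylene. The other reactant is acetylene, with C8 and C14 joined by a triple bond.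

Now I read the right side. The ring is gone. C9-C1 breaks. N13-H13 breaks. C8-H13 forms, so H13 has moved from nitrogen to carbon. C9-C14 forms, so C9 now carries a vinyl group. C1-N13 rises to a double bond. C14-C8 stands as a double bond on the right, where the left has a triple bond. The methylene stays bonded to C1 and to C9, and it now links them in an open chain. The methyl group stays on C9. The cyano group stays on C1. The product is an imine, and N13 keeps one hydrogen. I trace the loop of changing bonds: C1 to N13, N13 to H13, H13 to C8, C8 to C14, C14 to C9, C9 back to C1. The reacting atoms form a ring of six atoms at the transition state. Two bonds form and two break.

I turn to the second reaction. Acetaldehyde is one reactant: C3 bears a methyl group and a hydrogen, and C3-O6 is the carbonyl double bond. Isobutene is the other: C2 bears two methyl groups, C5 is the methylene end, and C2-C5 is the alkene double bond. Now the right side. C2-C3 forms. C5-O6 forms. C3-O6 drops to a single bond. C2-C5 drops to a single bond. Nothing in the drawing breaks. The product is an oxetane, a ring of four atoms: C3, O6, C5 and C2 in that order around it. O6 ends bonded to C3 and C5. C2 ends with four carbon neighbours. At the transition state the reacting atoms form a ring of four atoms. Every hydrogen stays on the carbon that carried it.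

Now I lay the drawings next to each other. Each one makes two new bonds between its reactants. The first reaction opens a ring, and the second reaction closes one. The first reaction ends with an imine and a vinyl group, the second reaction with a cyclic ether. Hydrogens in the first reaction sit on the methyl group, the ring carbons, the amino nitrogen and the acetylene carbons. Hydrogens in the second reaction sit on the methyl groups, on C3 and on the methylene end. The first reaction moves a hydrogen from nitrogen to carbon. Reading the pair side by side, in the first reaction a hydrogen is among the atoms whose bonds form or break, in the second reaction none is; both start from two molecules and end as one; the two are paired because their electronic barriers lie within 5.0 kcal/mol, their heavy atoms within three, they share no molecule and are not of one class.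

The level is ωB97M-V/def2-TZVP on geometries from B3LYP-D3(BJ)/def2-SVP in the gas phase throughout; each barrier is counted from the separated molecules. Temperature 298.15 K; zero-point and thermal terms from a frequency calculation at B3LYP-D3(BJ)/def2-SVP.

For the first reaction, in kcal/mol: 56.0 in electronic energy, 54.4 with zero-point energy, 53.4 as an enthalpy, 64.6 as a free energy (harmonic, 1 atm), 62.9 as a free energy (low modes after Grimme, 1 M). From electronic energy to free energy, the second reaction's barrier in kcal/mol reads 60.4 (electronic energy), 61.4 (zero-point energy added), 60.6 (enthalpy), 73.4 (free energy, harmonic, 1 atm), 71.5 (free energy, low modes after Grimme, 1 M).

At 298.15 K a move of the standard state from 1 atm to 1 M takes 1.9 kcal/mol (RT ln 24.46) off both free-energy barriers: two molecules become one saddle point in each reaction. Apart from the standard state, the last step moves the first reaction's barrier by about +0.2 and the second's by about +0.1 kcal/mol: the low modes' treatment after Grimme.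

In electronic energy the second reaction's barrier is the higher by 4.4 kcal/mol, in free energy (low modes after Grimme, 1 M) by 8.6 kcal/mol: the gap has grown by 4.2 kcal/mol. Step by step, the first reaction's barrier less the second's changes by -2.6 with zero-point energy, by -0.2 on the way to enthalpy, by -1.6 on the way to free energy and by +0.2 kcal/mol in the last step; a plus raises the first reaction's barrier against the second's. No other step moves the gap as far as zero-point energy does; that step leads in 57 of every 100 pairs of this kind (a hydrogen at the changing bonds in one reaction alone; both from two molecules to one) chosen as this one is, computed alike, in which one step leads at all. Zero-point energy shifts the first reaction's barrier by -1.6 and the second reaction's by +1.0 kcal/mol; the lower of the two steps is the first reaction's.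

N13-H13 is the bond that breaks on the amino group at C1, the ring carbon that also bears the cyano group. Before anything changes the first reaction has ten bonds to hydrogen as drawn, the second twelve. The first reaction has ten modes above 2,500 cm-1 in the two separate molecules and nine at the saddle point; the second has twelve and twelve; in both the first count equals the number of bonds to hydrogen atoms; in the first reaction one bond to hydrogen breaks, N13-H13, and one such mode is missing at the saddle point; in the second reaction none breaks and none is missing. The modes above 2,500 cm-1 move the first reaction's barrier by -5.8 and the second's by 0.0 kcal/mol: the first reaction's part is the lower; all other modes together move the first's by +4.2 and the second's by +1.0 kcal/mol. The zero-point step is the lower where a hydrogen is among the atoms whose bonds form or break, as in 67 of 100 pairs of this kind; here every pair of the kind is counted, whichever step leads, and only the two zero-point steps are compared. The modes above 2,500 cm-1 are the stretches of the bonds to hydrogen; in the first reaction the hydrogen whose bond breaks has no such stretch at the saddle point, and that stretch's zero-point energy comes off the barrier; of the gap of 5.8 kcal/mol that the modes above 2,500 cm-1 put between the two zero-point steps, all other modes together close 3.2 kcal/mol again.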